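A: The groups on the reacting atoms come straight off the drawing of `CC(C)C[C:3]1=[CH:1][C@@H:6](C)[C:2](=[O:8])[CH2:9]1>>CC(C)C[C:3](/[CH:1]=[CH:6]\C)=[CH2:9].[C-:2]#[O+:8]`. C2 is the ketone carbon, with O8 on it, and it stands in a five-membered ring between C6 and C9.

B: And those two neighbours?

A: C6 carries a methyl group and one hydrogen, and it is the stereocentre of the ring. C9 is a plain methylene.

B: Where is the double bond of the ring?

A: Between C3 and C1, across the ring from C2. C1 holds one hydrogen and is joined to C6. C3 carries the isobutyl group and is joined to C9. So each neighbour of C2 is attached to one end of the alkene.

B: What does the right side of the arrow ask for?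

A: Two products, a diene and carbon monoxide. C2 leaves with O8, so C6-C2 and C9-C2 break. No new bond forms between atoms that were apart.

B: And the four carbons left behind?

A: They become an open chain, C9, C3, C1, C6. C3-C9 rises to a double bond, C6-C1 rises to a double bond, and C1-C3 drops to a single bond. The diene has its two double bonds joined through C1-C3.

B: Does any hydrogen have to move?

A: None. C2 holds no hydrogen, and C1, C6 and C9 each keep the hydrogens they have. The isobutyl group stays on C3 and the methyl group stays on C6.

B: What becomes of the stereocentre?

A: It is gone. C6 ends as an alkene carbon, and the C6-C1 double bond is drawn with the methyl group and C3 on the same side. C9 ends as a terminal methylene.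

B: And C2-O8?

A: It is drawn double in the ring ketone and triple in the free carbon monoxide.

B: How high does the calculation put this step?

A: Energies are electronic, at B3LYP-D3(BJ)/def2-SVP; the barrier is counted from the minimum at the reactant end of the path; each number in a solvent rests on single points at the gas-phase geometries and is set against the gas phase; 0.5 kcal/mol or less counts as about the same. For the loss of C2 and O8 as carbon monoxide the calculation gives a barrier of 55.9 kcal/mol in the gas phase.

B: Acetonitrile raises the barrier by 2.1 kcal/mol in the conductor-like model and raises it by 3.4 kcal/mol in SMD.

A: Toluene raises the barrier by 1.2 kcal/mol in the conductor-like model and raises it by 2.5 kcal/mol in SMD.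

B: Of the two solvents in the conductor-like model, acetonitrile gives the higher barrier, by 0.9 kcal/mol.

A: The charges are IAO charges. The labelled atoms are the ring carbons C1, C2, C3, C6 and C9 and the carbonyl oxygen O8 as drawn: at them C6-C2 and C9-C2 break, C6-C1 and C3-C9 rise to double bonds, C1-C3 drops to a single bond, and C2-O8 goes from drawn double to drawn triple. At the transition state the labelled atoms bear 0.40 e less charge, signs aside, than at the reactant end of the path. In every 100 steps computed alike whose labelled atoms bear over 0.10 e less charge, signs aside, at the transition state, acetonitrile in the conductor-like model lowers the barrier in 31, raises it in 33 and leaves it about the same in 36: this step belongs to the 33 with the higher barrier; in SMD acetonitrile raises this step's barrier.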